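At the reactant end of the path nothing has changed yet, and the molecule is the open chain `C[C:5](=[O:7])[N:1]=[C:4]=[CH:8]C`. Read along the chain: the acetyl carbon C5 carries its methyl group and the carbonyl oxygen O7, and it is singly bonded to N1. N1 is doubly bonded to C4, and C4 is doubly bonded to C8, which carries a hydrogen and a methyl group. The chain O7, C5, N1, C4, C8 is five atoms long, with O7 at one end and C8 at the other.

The product is `C[C:5]1=[N+:1]=[C-:4][CH:8](C)[O:7]1`. Here O7 is attached to C8, so the chain has closed to a five-membered ring. As drawn, C8-O7 forms, C8-C4 drops to a single bond, C5-O7 drops to a single bond, and C5-N1 rises to a double bond. The drawing puts a positive formal charge on N1 and a negative one on C4. Only one new bond is made, and no bond is broken outright.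

That leaves several things open. How close do O7 and C8 stand at the start of the stretch in which the bonds change, and what has been paid in energy by then? Where on that stretch does the transition state lie? How much of the new bond is in place there? And how high is the top?

Two conventions are needed to go on. For the energies, unless something else is named, an energy here is an electronic energy at B3LYP-D3(BJ)/def2-SVP in the gas phase, and a barrier is counted from the minimum at the reactant end of the path. For the bonding, by bond order is meant the Wiberg bond order in the IAO basis.

The thing to watch throughout is the gap between O7 and C8, the two ends of the chain. Near the start, at 4% of the stretch of the path in which the bonds change the electronic energy at B3LYP-D3(BJ)/def2-SVP in the gas phase is 25.9 kcal/mol above the minimum at the reactant end of the path, with C8-O7 at 2.34 Å (bond order 0.07).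

From there the ends of the chain keep coming toward each other, and the reacting atoms form a ring of five. What is the shape of the way up: is there a resting place on it? In the calculation, the path runs in one stage.

Where does the new bond reach the midpoint of its change? The computed bond orders say that C8-O7 reaches half of its change at 66% of the stretch of the path in which the bonds change.

Next to look for is the top itself, and the state of the oxygen-carbon contact there. On this path the transition state lies at 77% of that stretch. Looking at the ring-closing contact at that place, at 77% of the stretch of the path in which the bonds change the electronic energy at B3LYP-D3(BJ)/def2-SVP in the gas phase is 42.7 kcal/mol above the minimum at the reactant end of the path, with C8-O7 at 1.75 Å (bond order 0.54). As for the character of this saddle point, judged by how far the bond changes have come, the transition state is late.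

What remains is the height of the climb as a synthetic chemist wants it, as one figure per method. The path's own level of geometry yields a barrier of 42.7 kcal/mol in electronic energy above the minimum at the reactant end of the path at B3LYP-D3(BJ)/def2-SVP in the gas phase. A single-point energy on the same geometries returns a barrier of 38.1 kcal/mol in electronic energy above the minimum at the reactant end of the path at ωB97M-V/def2-TZVP//B3LYP-D3(BJ)/def2-SVP in the gas phase.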